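What changes, atom by atom, when this open chain closes to a ring?

Let us start with the drawing, `CO[C:9](=[O:3])[N-:7][N+:2]#[C:6]C(F)(F)F>>CO[c:9]1[o:3][c:6](C(F)(F)F)[n:2][n:7]1`, and with what sits at the atoms that react. C6 carries a trifluoromethyl group and has N2 as its other partner. O3 is the carbonyl oxygen, bonded to C9 alone, and C9 also carries the methoxy group and is joined to N7.

As drawn, from left to right, this step is a ring closure of an N-acyl nitrile imine to a 1,3,4-oxadiazole. The ring closes through the carbonyl oxygen of the alkoxycarbonyl group on nitrogen, not through that group's alkoxy oxygen.

Take the two sides in turn. The left side is an open chain, neutral overall, with two formal charges: plus on N2 and minus on N7. The right side is a five-membered ring with no formal charge on any atom, and its two ring carbons carry the methoxy group and the trifluoromethyl group.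

Now the bonds. One new bond appears on the product side: C6-O3 forms, and it closes the ring. No bond is gone from the drawing, so look next at the drawn orders, writing the right side with localised bonds. C9-O3 drops to a single bond. N7-C9 rises to a double bond. C6-N2, a triple bond on the left, drops to a double bond. O3 has two partners on the right, C9 and C6, and C6 has three: N2, O3 and the carbon of the trifluoromethyl group.

All energies are electronic energies in the gas phase; each reaction energy is taken between the reactant and the product, each at its lowest located minimum; the geometries come from B3LYP-D3(BJ)/def2-SVP and stay the same at both levels. This step's reaction energy is -34.4 kcal/mol at M06-2X/def2-TZVP and -36.3 kcal/mol at ωB97M-V/def2-TZVP: a shift of -1.9 kcal/mol. Among the 134 steps counted for this class, the shift has its median at -3.3 kcal/mol; -3.6 kcal/mol to -3.1 kcal/mol holds eight of ten; this step, one of those counted, lies over that span. With a further step of this class in hand, its reaction energy at M06-2X/def2-TZVP less 3.3 kcal/mol stands for the one at ωB97M-V/def2-TZVP, allowing 0.3 kcal/mol, as far as that span reaches from the median; the margin tells how well the one level can stand in for the other in this class, not how accurate either is. Worked on this step, -34.4 kcal/mol less 3.3 kcal/mol makes -37.7 kcal/mol, against -36.3 kcal/mol at ωB97M-V/def2-TZVP; the difference, 1.4 kcal/mol, is outside the margin.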